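`Brc1ccc([CH2:1][OH:8])cc1.CC(C)[CH:9]=[O:6]>>Brc1ccc([CH:1]=[O:8])cc1.CC(C)[CH2:9][OH:6]`

`Brc1ccc([CH2:1][OH:8])cc1.[CH2:9]=[O:6]>>Brc1ccc([CH:1]=[O:8])cc1.[OH:6][CH3:9]`

Each of the two reactions drawn here, read from left to right, is an uncatalysed transfer of two hydrogens from an alcohol to a carbonyl group.

The alcohol is the same molecule in both reactions: para-bromobenzyl alcohol, a benzene ring with bromine on one carbon and, opposite it, the ring's link to C1. C1 carries O8 and two hydrogens, one of them named H1, and O8 carries H8. The partner in each case is an aldehyde, with its carbon-oxygen double bond between C9 and O6. In the isopropyl member this aldehyde is isobutyraldehyde, and in the hydrogen member it is formaldehyde. The bond changes read alike for both members: H1-C1 and O8-H8 break, while H1-C9 and H8-O6 form. One hydrogen passes from carbon to carbon, the other from oxygen to oxygen. C1-O8 rises to a double bond, and C9-O6 drops to a single bond. The one group that differs stands on C9: an isopropyl group in the isopropyl member, a hydrogen in the hydrogen member. That group sits directly on a reacting atom, one that gains a bond. Both members give para-bromobenzaldehyde from the alcohol. The second product is isobutyl alcohol for the isopropyl member and methanol for the hydrogen member.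

The two barriers have one kind of zero: the separated molecules; the geometries come from B3LYP-D3(BJ)/def2-SVP for both kinds of energy, the harmonic frequencies from the same level; every barrier below is computed at B3LYP-D3(BJ)/def2-SVP in the gas phase; which barrier is the lower is said only for gaps over 1.0 kcal/mol; for the free energies every molecule counts as an ideal gas at 1 atm and 298.15 K; the free energy, unlike the electronic energy, counts that two separate molecules give up free motion to reach one saddle point.

The isopropyl member's barrier stands at 16.3 kcal/mol and the hydrogen member's at 15.1 kcal/mol in electronic energy; the hydrogen member's is the lower by 1.2 kcal/mol.

In free energy the barrier is 26.2 kcal/mol for the isopropyl member and 23.7 kcal/mol for the hydrogen member; the gap is 2.5 kcal/mol, and the lower barrier is the hydrogen member's.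

From electronic energy to free energy the isopropyl member's barrier moves by +9.9 kcal/mol and the hydrogen member's by +8.6 kcal/mol; the gap, the hydrogen member's barrier less the isopropyl member's, goes from -1.2 kcal/mol to -2.5 kcal/mol: a move of 1.3 kcal/mol.

Over 250 counted pairs, made of 226 reactions of this class, the sizes of the moves have these medians: 9.8 kcal/mol for a barrier, 0.5 kcal/mol for a gap; for eight of ten gaps the move is 0.9 kcal/mol or less; counted over the 136 pairs whose gap is called in electronic energy: the same order in free energy in 110, the other order in none, too close to call in 26; this pair is among those counted.

If a further pair of this class is in question, carry the gap over from electronic energy to free energy unchanged and allow 0.9 kcal/mol, which covers eight cases of ten; a barrier by itself moves by 9.8 kcal/mol in the median, at least twice as far as a gap (0.5 kcal/mol); what is counted is how the change of the kind of energy carries through a pair, not the error of the harmonic treatment.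

Worked on this pair: a move of 1.3 kcal/mol, beyond the 0.9 kcal/mol that eight of ten keep; the pair's order holds: the hydrogen member has the lower barrier in electronic energy and in free energy.

How often such an estimate holds was counted on some computed cases of the class; for further cases it may hold less often.

Outside that comparison, on the same geometries, the more reliable ωB97M-V/def2-TZVP gives electronic barriers of 25.4 kcal/mol for the isopropyl member and 24.4 kcal/mol for the hydrogen member.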